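Look first at the groups as drawn in `O(c1nc(c[c:8](c1Cl)[O-:9])S(c1ccccc1)(=O)=O)CC.C=C[CH2:6][Br:7]>>c1(Cl)c(nc(S(=O)(c2ccccc2)=O)c[c:8]1[O:9][CH2:6]C=C)OCC.[Br-:7]`. O9 sits on ring carbon C8 and carries the formal negative charge. One ring neighbour of C8 bears a chlorine, the other a hydrogen. Beyond the chlorine-bearing carbon stands the carbon with the ethoxy group, and beyond the hydrogen-bearing carbon stands the carbon with the phenylsulfonyl group. In the other partner, C6 is a methylene carbon that bears Br7 and is bonded to the carbon-carbon double bond. What changes between the two sides? O9-C6 forms and C6-Br7 breaks.

In kind, the step is a substitution of halide by an aryloxide.

What is open? How high does the barrier lie, in which kind of energy, and counted from where? Before any number, you need the convention: the zero is the separated molecules, with gas-phase electronic energy, unless said otherwise. The energies and structures were computed with the neural network potential OrbMol v2.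

So what do you quote for this saddle point? You quote a barrier of 4.4 kcal/mol, in electronic energy, above the separated molecules. The path started from one starting conformer.

Now change the kind of energy and go straight to free energy. In the treatment of low modes after Grimme, each vibration's entropy lies between that of a harmonic oscillator and that of a free rotor, the softer vibration standing closer to the rotor, while zero-point energy and enthalpy stay harmonic. With that treatment, the saddle point stands at a barrier of 19.0 kcal/mol, in free energy (298 K and 1 atm, low modes after Grimme), above the isolated molecules. The barrier counted from the separated molecules goes up by 14.6 kcal/mol when free energy takes the place of electronic energy.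

And the zero of the count? Move it now, and leave the saddle point untouched. Back in electronic energy, you now read a barrier of 17.5 kcal/mol, in electronic energy, above the complex of the two partners. The electronic barrier is 13.1 kcal/mol higher from the complex of both partners than from the isolated molecules. In free energy, the same move gives a barrier of 18.1 kcal/mol, in free energy, above the two partners' complex. The potential imitates ωB97M-V/def2-TZVPD.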